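`c1(O)c(c(O)cc(C([O:6][C@@H:3]2[C@H:1]([CH2:2][O:7][C@@H:5]([C@H:10]2[OH:9])[CH2:4]O)[O:8]C(=O)c2cc(c(O)c(c2)O)O)=O)c1)O`

Both ends of this step carry the same six-membered ring, the same two galloyl esters on C1 and C3, the same hydroxyl on C10 and the same hydroxymethyl on C5. Here is the molecule: `c1(O)c(c(O)cc(C([O:6][C@@H:3]2[C@H:1]([CH2:2][O:7][C@@H:5]([C@H:10]2[OH:9])[CH2:4]O)[O:8]C(=O)c2cc(c(O)c(c2)O)O)=O)c1)O`

The moving part is the ring itself, C10-C5-O7-C2-C1-C3, with O7 as its ring oxygen and C2 as its unsubstituted methylene. No bond forms or breaks: this is a tetrahydropyran ring leaving its chair. Follow those atoms round and C3 closes back onto C10. Behind both energies and geometries stands OrbMol v2 (a neural network potential). Now the four groups on the ring. In the chair, O9 on C10 is equatorial, C4 on C5 is equatorial, O8 on C1 is equatorial and O6 on C3 is equatorial.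

The forecaster began from plain tetrahydropyran, taking its pass and its twist-boat as the baseline, and judged the O7-C2-C1 side the softest part of the ring to flatten, with the ring oxygen and the unsubstituted methylene easing torsional strain there. With no axial crowding in the chair to release, any twist-boat had to tip a group or two toward pseudoaxial or flagpole-like positions, and that cost energy. The two galloyl esters were thought likely to hold their gauche O8-C1-C3-O6 arrangement and point away from the ring, leaving the smaller hydroxyl on C10 or hydroxymethyl on C5 to do the moving. Hydrogen bonds from O9 to the ester on O6 and from the hydroxymethyl to O9 looked tuned to gauche neighbours, and straining them at the pass pushed the barrier up a little. In the twist-boat, rotating those two groups seemed likely to recover most of that contact, something the gas phase rewards, with the aromatic rings as spectators apart from some dispersion contact. The forecaster therefore settled on a barrier slightly above the parent value and an end state slightly above the parent twist-boat.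

Now the calculation. The potential aims to copy ωB97M-V in def2-TZVPD. Here is the path it traced. The ring starts as a chair and finishes as a twist-boat. The ring's puckering amplitude is 0.57 Å in the chair, 0.58 Å at the transition state and 0.76 Å in the twist-boat. Counting starts at the first minimum, in gas-phase electronic energy, where nothing else is named. This step has a barrier of 10.4 kcal/mol in electronic energy. A single starting conformer lies behind the barrier. Alongside it stands a free energy barrier of 10.1 kcal/mol at 298 K (low modes after Grimme). The guess for the barrier in electronic energy, 11.5 kcal/mol, proved 1.1 kcal/mol too high. The end lies 7.2 kcal/mol above the start in electronic energy. The free energy of the step at 298 K comes to 6.8 kcal/mol. For the end minus the start in electronic energy the forecast was 6.5 kcal/mol, 0.7 kcal/mol too low. The twist-boat keeps 3.2 kcal/mol in electronic energy for the reverse step. The step stops short of the opposite chair, which was not calculated.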